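`CC[N+:4](=[CH2:9])[O-:3].FC(F)[C:7](C1CC1)=[O:2]`

Which bonds have to be made and broken among C9, N4, O2, O3 and C7 in `CC[N+:4](=[CH2:9])[O-:3].FC(F)[C:7](C1CC1)=[O:2]>>CC[N:4]1[CH2:9][O:2][C@:7](C(F)F)(C2CC2)[O:3]1`?

The step drawn here, read from left to right, is a 1,3-dipolar cycloaddition of a nitrone to a carbonyl group.

On the product side, C9-O2 is a new bond and O3-C7 is a new bond. C9-N4 drops to a single bond, and O2-C7 drops to a single bond. No atom leaves either molecule.

What are the two molecules on the left? `[CH2:9]=[N+:4]([O-:3])CC` is the nitrone. Its N4 bears a formal positive charge and an ethyl group; it is double-bonded to C9, a methylene end, and single-bonded to O3, which bears a formal negative charge. `[O:2]=[C:7](C(F)F)C1CC1` is a ketone. Its carbonyl carbon C7, double-bonded to O2, carries a difluoromethyl group and a cyclopropyl group.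

What stands on the right? `CC[N:4]1[CH2:9][O:2][C@:7](C(F)F)(C2CC2)[O:3]1` is one neutral molecule with a ring of five atoms, running N4, C9, O2, C7, O3 and back to N4. N4 and O3 bear no formal charge there. C7 now carries two ring oxygens, O2 and O3, beside the difluoromethyl group and the cyclopropyl group, and it is drawn as a stereocentre of one configuration.

The energies are electronic, in the gas phase; both levels are run on one set of geometries, from B3LYP-D3(BJ)/def2-SVP; each reaction energy is taken between the separate, relaxed molecules of the two sides.

For this step the calculation gives a reaction energy of -17.4 kcal/mol at B3LYP-D3(BJ)/def2-SVP and of -20.9 kcal/mol at ωB97M-V/def2-TZVP; that is a shift of -3.5 kcal/mol.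

For this class (36 counted steps), the shift has a median of -4.2 kcal/mol, eight of ten from -6.9 kcal/mol to -3.0 kcal/mol; among those counted, this step lies inside that span.

For a further step in this class, the class's rule gives its reaction energy at ωB97M-V/def2-TZVP as the one at B3LYP-D3(BJ)/def2-SVP less 4.2 kcal/mol; the margin is 2.7 kcal/mol (how far the span above reaches from its median); the margin is on the shift between the two levels alone, not on how accurate either level is.

On this step: -17.4 kcal/mol less 4.2 kcal/mol gives -21.6 kcal/mol, where ωB97M-V/def2-TZVP gives -20.9 kcal/mol, 0.7 kcal/mol away, inside the margin.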